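Which groups stand on or next to the reacting atoms? The drawing holds the answer: `O=S(=O)(c1ccccc1)[N:1]=[N+:4]=[N-:6].N#CC[CH:8]=[CH2:7]>>N#CC[C@@H:8]1[N:6]=[N:4][N:1](S(=O)(=O)c2ccccc2)[CH2:7]1`.

As drawn, from left to right, this step is a 1,3-dipolar cycloaddition of an azide to an alkene.

What is the molecule on the left that carries the three nitrogens? It is benzenesulfonyl azide. A sulfur atom bears a phenyl ring and two oxygens, and it is bonded to N1, the head of the chain N1, N4, N6. N4 carries a formal positive charge and N6 a formal negative charge. N6, at the far end of the chain, bears no group.

What is its partner? It is allyl cyanide. C7 is a methylene end, double-bonded to C8. C8 carries one hydrogen and a cyanomethyl group, whose cyano group stands one carbon away from C8.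

What stands on the right? There is one molecule, a triazoline, with a ring of five atoms: three nitrogens and two carbons, in the order C8, N6, N4, N1, C7. It has no formal charges. The phenylsulfonyl group stands on N1 and the cyanomethyl group on C8, and C8 is drawn as a stereocentre with one configuration.

Which bonds are new, and which are gone? Two bonds form: N1-C7 joins the sulfonyl-bearing nitrogen to the methylene end, and N6-C8 joins the bare end of the chain to the carbon with the cyanomethyl group. N1-N4 drops to a single bond, and C7-C8 drops to a single bond. No bond breaks as drawn, and every atom of both molecules stands in the product.

A reaction energy is the difference between the separate, relaxed molecules of the two sides; the geometries come from B3LYP-D3(BJ)/def2-SVP and stay the same at both levels; all energies are electronic energies in the gas phase.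

At M06-2X/def2-TZVP this step's reaction energy is -27.9 kcal/mol; at ωB97M-V/def2-TZVP it is -31.3 kcal/mol: the reaction energy shifts by -3.4 kcal/mol.

Within the class, over 636 counted steps, the median shift is -3.4 kcal/mol and eight of ten fall between -4.0 kcal/mol and -2.8 kcal/mol; this step, one of those counted, lies inside that span.

For a further step of this class, take 3.4 kcal/mol off the value at M06-2X/def2-TZVP, and the result estimates that step's reaction energy at ωB97M-V/def2-TZVP, allowing 0.6 kcal/mol, that span's farthest reach from its median; the margin is on the shift between the two levels alone, not on how accurate either level is.

Worked on this step, -27.9 kcal/mol less 3.4 kcal/mol makes -31.3 kcal/mol: the value at ωB97M-V/def2-TZVP, to the tenth.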